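`CNC(=O)[CH2:9][CH2:3][O:6][C:2](SC)=[S:7]>>CNC(=O)[CH:9]=[CH2:3].CS[C:2](=[O:6])[SH:7]`

`CS[C:2](=[S:7])[O:6][CH2:3][CH2:9]CC#N>>CS[C:2]([SH:7])=[O:6].N#CC[CH:9]=[CH2:3]`

Each of the two reactions drawn here, read from left to right, is a Chugaev elimination.

Same core in the methylcarbamoyl member and the cyanomethyl member: a methyl xanthate. C2 carries the thiocarbonyl sulfur S7, a methylthio group and O6. O6 is bonded to the methylene carbon C3, and C3 to C9, a second methylene carbon that carries H9.

The bond changes are shared: H9-S7 forms, H9-C9 breaks and C3-O6 breaks. C9-C3 rises to a double bond, O6-C2 rises to a double bond, and C2-S7 drops to a single bond. At the transition state, the reacting atoms form a ring of six atoms: H9, S7, C2, O6, C3 and C9.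

The one change is the group on C9, an atom that loses its bond to H9 and gains a double bond to C3. So the group sits directly on a reacting atom. In the methylcarbamoyl member, it is attached through its carbonyl carbon, and its nitrogen carries a methyl group. In the cyanomethyl member, it is attached through a methylene carbon that bears the cyano group.

Each member gives a terminal alkene with its group still on C9. The other product is shared: a methylthio carbonyl compound with C2 double-bonded to O6 and the former H9 now on S7.

Gaps of 1.0 kcal/mol or less are left uncalled; electronic energy and the level B3LYP-D3(BJ)/def2-SVP apply to every barrier here; one set of geometries, from the gas phase, serves both media; for either member a barrier is the height above the reactant at its lowest located minimum.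

In the gas phase the barrier is 38.2 kcal/mol for the methylcarbamoyl member and 41.0 kcal/mol for the cyanomethyl member; between the two lies a gap of 2.8 kcal/mol, the methylcarbamoyl member being the lower.

The methylcarbamoyl member comes to a barrier of 37.1 kcal/mol in a conductor-like polarizable continuum model of toluene, the cyanomethyl member to one of 40.4 kcal/mol: the methylcarbamoyl member has the lower barrier, by 3.3 kcal/mol.

Set against the gas phase, the conductor-like model of toluene moves the methylcarbamoyl member's barrier by -1.1 kcal/mol and the cyanomethyl member's by -0.6 kcal/mol; with its sign, as the cyanomethyl member's barrier less the methylcarbamoyl member's, the gap reads +2.8 kcal/mol and then +3.3 kcal/mol: a move of 0.5 kcal/mol.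

Among 117 counted pairs that 137 reactions of the class form, the same change of medium moves a barrier by 0.8 kcal/mol in the median and a pair's gap by 0.3 kcal/mol, sizes without sign; eight of ten gaps move by 0.7 kcal/mol or less; of the 85 pairs whose gap is called in the gas phase, the order in the conductor-like model of toluene is the same in 78, the reverse in none and too close to call in 7; this pair is among those counted.

If a further pair of this class is in question, carry the gap over from the gas phase to the conductor-like model of toluene unchanged and allow 0.7 kcal/mol, which covers eight cases of ten; against a gap's 0.3 kcal/mol, a barrier's own median move is 0.8 kcal/mol: twice as much or more; none of these numbers says how accurate the continuum model is.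

This pair's own move of the gap, 0.5 kcal/mol, lies within the 0.7 kcal/mol that covers eight cases of ten; the order of the two holds, with the methylcarbamoyl member the lower in the gas phase as in the conductor-like model of toluene.

How often such an estimate holds was counted on some computed cases of the class; for further cases it may hold less often.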